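Two bonds have to break in `C[C@:7]1(Oc2ccccc2)[CH2:6][O:2][C:1]1=O>>C[C:7](Oc1ccccc1)=[C:1]=O.[CH2:6]=[O:2]`: C7-C6 and O2-C1. No bond is drawn as forming. The step drawn here, read from left to right, is a [2+2] cycloreversion of a beta-lactone to a ketene and a carbonyl compound.

The reactant `C[C@:7]1(Oc2ccccc2)[CH2:6][O:2][C:1]1=O` contains a four-membered ring. Going round it, C1 is joined to O2, O2 to C6, C6 to C7, and C7 back to C1. C1 is the carbonyl carbon and keeps its exocyclic oxygen, C6 is a methylene carbon, and C7 carries a methyl group and a phenoxy group. The two bonds that break share no atom, and they stand opposite each other in the ring. Each ring atom therefore loses one ring bond and keeps one. C7 and C1 stay joined and leave as the ketene `C[C:7](=[C:1]=O)Oc1ccccc1`, with the methyl group, the phenoxy group and the carbonyl oxygen still in place. C6 and O2 stay joined and leave as `[CH2:6]=[O:2]`. As drawn, C7-C1 rises to a double bond, and C6-O2 rises to a double bond as well. C7 bears a stereo mark in the reactant; in the ketene it is a doubly bonded carbon with two substituents.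

For the energies, unless something else is named, an energy here is an electronic energy at B3LYP-D3(BJ)/def2-SVP in the gas phase and a barrier is counted from the minimum at the reactant end of the path. For the bonds, the charges are IAO charges and the bond orders are of Wiberg's kind, in the IAO basis.

The atoms to look at on the climb are C7 with C6 and O2 with C1. At 3% of the stretch of the path in which the bonds change, the electronic energy at B3LYP-D3(BJ)/def2-SVP in the gas phase is 15.7 kcal/mol above the minimum at the reactant end of the path, with C7-C6 at 1.61 Å (bond order 0.90), O2-C1 at 1.39 Å (0.98). Where does the transition state lie? The transition state lies at 74% of the stretch of the path in which the bonds change. How high does it stand? The climb comes out as a 56.5 kcal/mol barrier above the minimum at the reactant end of the path, in electronic energy at B3LYP-D3(BJ)/def2-SVP in the gas phase. Beside it stands a 62.5 kcal/mol barrier above the minimum at the reactant end of the path, in electronic energy at ωB97M-V/def2-TZVP//B3LYP-D3(BJ)/def2-SVP in the gas phase. How far have the two breaking bonds C7-C6 and O2-C1 changed at this transition state? The two breaking bonds have made 73% of their change in bond order at the transition state, on average: by that measure (under 40% early, over 60% late) it is late; where it lies on the way, in per cent of the stretch, is another measure. Along the path the bonds change in one stage.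

The pairs to look at next are again C7 with C6 and O2 with C1. At 100% of the stretch of the path in which the bonds change, the electronic energy at B3LYP-D3(BJ)/def2-SVP in the gas phase is 49.8 kcal/mol above the minimum at the reactant end of the path, with C7-C6 at 2.68 Å (bond order 0.06), O2-C1 at 2.42 Å (0.05). The path goes on beyond the point at 100% of that stretch: the energy there is still 13.0 kcal/mol above the minimum at the product end of the path. The calculation gives a reaction energy that comes to 36.8 kcal/mol between the minima at the two ends of the path, in electronic energy at B3LYP-D3(BJ)/def2-SVP in the gas phase.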